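Start with what sits around the reacting atoms in `C/[N+:6]([CH2-:8])=[CH:2]/[C:4](C)=O.C[C:7]#[C:3]CO>>C[N:6]1[CH2:8][C:7](C)=[C:3](CO)[C@H:2]1[C:4](C)=O`. In the molecule with the charged nitrogen, N6 carries a methyl group and the formal positive charge. C8 is a bare methylene end with the formal negative charge. C2 has one hydrogen and an acetyl group, whose carbonyl carbon is C4. On the alkyne, C7 carries a methyl group and C3 carries a hydroxymethyl group.

Two bonds form, C2-C3 and C8-C7. The product has a five-membered ring made of N6, C8, C7, C3 and C2, with the hydroxymethyl group and the acetyl group on neighbouring ring atoms. C3-C7, a triple bond on the left, drops to a double bond, and N6-C2 drops from a double bond to a single bond. The step drawn here, read from left to right, is a 1,3-dipolar cycloaddition of an azomethine ylide to an alkyne.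

The saddle point and the minima on both sides were optimised at B3LYP-D3(BJ)/def2-SVP, and at the saddle point the acetyl carbonyl group is s-cis to the reacting N6-C2 double bond. Every other level used here is a single point on those structures. How high is the barrier at the level of the optimisation? What does each of the other levels do to that number? And what energy does each level give for the whole step?

For what comes next, unless the sentence names something else, read every energy as electronic energy at B3LYP-D3(BJ)/def2-SVP in the gas phase and every barrier as measured from the separated molecules.

Begin with the level that swaps the basis set alone. Set against B3LYP-D3(BJ)/def2-SVP, B3LYP-D3(BJ)/6-31G(d)//B3LYP-D3(BJ)/def2-SVP lowers the barrier, counted from the separated molecules, by 1.5 kcal/mol; both barriers are in electronic energy in the gas phase. Next is a level with a new functional and a new basis set. Set against B3LYP-D3(BJ)/def2-SVP, M06-2X/def2-TZVP//B3LYP-D3(BJ)/def2-SVP raises the barrier, counted from the separated molecules, by 4.1 kcal/mol; both barriers are in electronic energy in the gas phase. Then comes a change of functional alone, keeping the basis set of the optimisation. Set against B3LYP-D3(BJ)/def2-SVP, PBE0-D3(BJ)/def2-SVP//B3LYP-D3(BJ)/def2-SVP moves the barrier, counted from the separated molecules, by 1.0 kcal/mol: the two values count as about the same; both barriers are in electronic energy in the gas phase. The last level keeps that functional and changes the basis set as well. Set against B3LYP-D3(BJ)/def2-SVP, PBE0-D3(BJ)/def2-TZVP//B3LYP-D3(BJ)/def2-SVP raises the barrier, counted from the separated molecules, by 1.4 kcal/mol; both barriers are in electronic energy in the gas phase.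

Now the barriers themselves, for a chemist who wants the values in one place: the barrier in electronic energy above the separated molecules in the gas phase, always with the saddle point and the minima on both sides as optimised at B3LYP-D3(BJ)/def2-SVP, comes to 3.5 kcal/mol at B3LYP-D3(BJ)/def2-SVP, 2.0 kcal/mol at B3LYP-D3(BJ)/6-31G(d), 7.6 kcal/mol at M06-2X/def2-TZVP, 2.5 kcal/mol at PBE0-D3(BJ)/def2-SVP and 4.9 kcal/mol at PBE0-D3(BJ)/def2-TZVP.

The whole step gets the same treatment, from the separate starting molecules through to the ring. The calculation gives a -72.4 kcal/mol reaction energy at B3LYP-D3(BJ)/def2-SVP in the gas phase, in electronic energy, between the separate, relaxed molecules of the two sides. Taking the levels in the same order, the step comes out with a -74.0 kcal/mol reaction energy at B3LYP-D3(BJ)/6-31G(d)//B3LYP-D3(BJ)/def2-SVP in the gas phase, in electronic energy, between the separate, relaxed molecules of the two sides. Next stands a -68.5 kcal/mol reaction energy at M06-2X/def2-TZVP//B3LYP-D3(BJ)/def2-SVP in the gas phase, in electronic energy, between the separate, relaxed molecules of the two sides. After that comes a -82.0 kcal/mol reaction energy at PBE0-D3(BJ)/def2-SVP//B3LYP-D3(BJ)/def2-SVP in the gas phase, in electronic energy, between the separate, relaxed molecules of the two sides. The list closes with a -74.0 kcal/mol reaction energy at PBE0-D3(BJ)/def2-TZVP//B3LYP-D3(BJ)/def2-SVP in the gas phase, in electronic energy, between the separate, relaxed molecules of the two sides.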